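Question: for the rearrangement `C[C@@H:5]([C:1](C)=[C:2]=O)[NH:4]O>>C/[CH:5]=[C:1](/C)[C:2](=O)[NH:4]O`, what would one forecast from the structures alone for the barrier, for the lengths of the two changing bonds to nitrogen and for the position of the transition state, and what does the calculation give?

The forecaster thought of an intramolecular shift of the hydroxylamino nitrogen on seeing the structures. It reasoned that the nitrogen would leave the saturated carbon and attach to the central ketene carbon. The forecaster pictured the transition state as a small ring, and it thought that a shift of this kind should cost a good deal of energy. The forecaster argued that one carbon-nitrogen bond would have to be partly given up while another would be partly made at a carbon that was changing its hybridisation. To the forecaster, the ketene carbon should take up a nitrogen lone pair readily, and the hydroxyl group on nitrogen was thought to leave the nitrogen nucleophilic enough. Even so, the forecaster expected that the old bond to nitrogen would have to stretch considerably, and it expected poor orbital alignment in the ring. From these reasons the forecaster inferred the height of its barrier. On geometry, the forecaster reasoned that the small ring should keep both partial bonds at intermediate lengths close to one another, with the breaking bond expected to be slightly the shorter. The forecaster concluded that the transition state would be central.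

Now the structures themselves. The reactant `C[C:1](=[C:2]=O)[C@H:5](C)[NH:4]O` carries the ketene carbon C2 on C1, and C1 is bonded to C5, which bears N4. In the product `C/[CH:5]=[C:1](/C)[C:2](=O)[NH:4]O` the nitrogen sits on the carbonyl carbon C2. Between the two pictures N4-C5 breaks and N4-C2 forms. C1-C5 rises to a double bond, and C2-C1 drops to a single bond. The reacting atoms N4, C5, C1 and C2 form a ring of four atoms at the transition state.

The geometry of the saddle point comes next, and the calculation gives N4-C5 at 1.97 Å and N4-C2 at 1.55 Å at the transition state. For what the electrons do there, one convention is needed: by bond order is meant the Wiberg bond order in the IAO basis, by charge the IAO charge, at B3LYP-D3(BJ)/def2-SVP on the data set's geometries. The calculation then gives N4-C5 with a bond order of 0.50 at the transition state and N4-C2 with a bond order of 0.81. The two carbon-carbon bonds of the ring appear as C1-C5 with a bond order of 1.24 and C2-C1 with a bond order of 1.33. On how far each bond to nitrogen has changed: N4-C5 stands at 52% of its change in bond order, and N4-C2 stands at 70% of its change in bond order. For the pair as a whole, the two forming and breaking bonds have made 61% of their change in bond order on average. The charges found are 0.37 e on C2 and -0.13 e on N4.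

The question of height remains, and a convention goes with it: what follows is electronic energy at B3LYP-D3/TZVP in the gas phase wherever nothing else is named, with each barrier counted from the reactant as the data set optimised it on its own. The saddle point and the energies, at B3LYP-D3/TZVP, come from the RGD1 data set, which assigned the saddle point to this reaction with a trained classifier and reports no path followed from it at a DFT level; ours, on the data set's geometries, are the bond orders and charges, at B3LYP-D3(BJ)/def2-SVP. The data set lists this step in the opposite direction: the side told here as the reactant is the one that it lists as the product, and the barrier told here is counted from the data set's own energies of the saddle point and of that side. For the step as written, the calculation gives a barrier in electronic energy at B3LYP-D3/TZVP in the gas phase (above the reactant as the data set optimised it on its own) that comes to 44.2 kcal/mol. Between the two sides it gives a reaction energy of -18.6 kcal/mol in electronic energy at B3LYP-D3/TZVP in the gas phase (between the molecules of the two sides, each as the data set optimised it on its own). For the way back it gives a 62.8 kcal/mol reverse barrier in electronic energy at B3LYP-D3/TZVP in the gas phase (above the product as the data set optimised it on its own).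

The verdicts can now be taken item by item. On the barrier: the blind forecast of 38.0 kcal/mol for the barrier in electronic energy at B3LYP-D3/TZVP in the gas phase (above the reactant as the data set optimised it on its own) lies 6.2 kcal/mol under the calculated value. On the breaking bond: the blind forecast of 1.95 Å for N4-C5 at the transition state is 0.02 Å shorter than the calculated value and counts as a hit. On the forming bond: the forecast of 2.00 Å for N4-C2 is 0.45 Å longer than the calculated value. On the position of the saddle point: the blind forecast that the transition state would be central does not hold: the transition state is late.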